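In `CC(C)(C)[N:8]=[N+:4]=[N-:6].C[C:7](CO)=[CH2:2]>>CC(C)(C)[N:8]1[N:4]=[N:6][C@:7](C)(CO)[CH2:2]1`, a tert-butyl group sits on N8, one end of the azide chain N8, N4, N6, and N6 at the other end carries no substituent. On the alkene, C7 bears a methyl group and a hydroxymethyl group, and C2 is a methylene end with two hydrogens. As drawn, from left to right, this step is a 1,3-dipolar cycloaddition of an azide to an alkene.

Which bonds must change? In the product N8 is joined to C2 and N6 to C7, so two bonds form and a ring of five atoms closes, drawn with N4 and N6 doubly bonded. N8-N4 drops to a single bond. C2-C7 drops to a single bond as well. The nitrogen with the tert-butyl group thus meets the methylene end, and the bare nitrogen meets the carbon with two substituents.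

Where do the energies of this step come from? The saddle point and the minima on both sides were optimised at B3LYP-D3(BJ)/def2-SVP, and at the saddle point the reacting atoms N8, N4, N6, C7 and C2 form a ring of five atoms. The other two levels, B3LYP-D3(BJ)/6-31G(d) and ωB97X-D/6-311+G(d,p), are single points on those geometries.

Two questions are open. What does each of those levels do to the barrier of this step, and how high is that barrier at each of them? Unless the sentence names something else, read every energy as electronic energy at B3LYP-D3(BJ)/def2-SVP in the gas phase and every barrier as measured from the separated molecules.

Begin with the level that changes only the basis set. Set against B3LYP-D3(BJ)/def2-SVP, B3LYP-D3(BJ)/6-31G(d)//B3LYP-D3(BJ)/def2-SVP moves the barrier, counted from the separated molecules, by 0.9 kcal/mol: the two values count as about the same; both barriers are in electronic energy in the gas phase. The next level changes the functional and the basis set alike. Set against B3LYP-D3(BJ)/def2-SVP, ωB97X-D/6-311+G(d,p)//B3LYP-D3(BJ)/def2-SVP raises the barrier, counted from the separated molecules, by 6.3 kcal/mol; both barriers are in electronic energy in the gas phase.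

Now the barriers themselves, in the same order, starting from the level of the geometries. The calculation gives this step a 12.4 kcal/mol barrier above the separated molecules, in electronic energy at B3LYP-D3(BJ)/def2-SVP in the gas phase. The single point with the changed basis set yields an 11.5 kcal/mol barrier above the separated molecules, in electronic energy at B3LYP-D3(BJ)/6-31G(d)//B3LYP-D3(BJ)/def2-SVP in the gas phase. The remaining single point comes out with an 18.7 kcal/mol barrier above the separated molecules, in electronic energy at ωB97X-D/6-311+G(d,p)//B3LYP-D3(BJ)/def2-SVP in the gas phase.

And what separates the two sides of the reaction once the ring has closed? Starting again from the level of the geometries, the step has a reaction energy that comes to -29.8 kcal/mol between the separate, relaxed molecules of the two sides, in electronic energy at B3LYP-D3(BJ)/def2-SVP in the gas phase. The single point with the changed basis set yields a reaction energy that comes to -30.8 kcal/mol between the separate, relaxed molecules of the two sides, in electronic energy at B3LYP-D3(BJ)/6-31G(d)//B3LYP-D3(BJ)/def2-SVP in the gas phase. The remaining single point comes out with a reaction energy that comes to -33.1 kcal/mol between the separate, relaxed molecules of the two sides, in electronic energy at ωB97X-D/6-311+G(d,p)//B3LYP-D3(BJ)/def2-SVP in the gas phase.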